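For the step `O=[C:4]1[CH:1]=[C:6](C2CC2)[C@@H:5]1F>>O=[C:4]=[CH:1]/[C:6](C1CC1)=[CH:5]\F`, which bonds change, and how high is the barrier at each of four levels of theory?

C4-C5 breaks: this single bond joins the carbonyl carbon C4 to C5, the ring carbon that bears the fluorine and a hydrogen. No bond forms between atoms that were apart, so the four-membered ring of C4, C1, C6 and C5 opens into a chain. The other changes are changes of order. C4-C1 rises to a double bond, and the carbonyl carbon C4 then carries two double bonds, one to oxygen and one to C1. C6-C5 also rises to a double bond, and C1-C6 drops to a single bond. The cyclopropyl group stays on C6 and the fluorine stays on C5.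

The step drawn here, read from left to right, is an electrocyclic ring opening of a cyclobutenone to a vinylketene.

The saddle point and the minima on both sides were optimised at B3LYP-D3(BJ)/def2-SVP, and every other level named here is a single point on those geometries. How high does the saddle point lie above the ring, where does the open chain lie against the ring, and how far do these numbers differ from level to level? The level is B3LYP-D3(BJ)/def2-SVP in the gas phase and the energies are given in electronic energy, unless something else is named; a barrier is counted from the reactant at its lowest located minimum.

The opening of the ring faces a 33.7 kcal/mol barrier in electronic energy above the reactant at its lowest located minimum at B3LYP-D3(BJ)/def2-SVP in the gas phase. Between the ring and the open chain the calculation finds a -4.1 kcal/mol reaction energy in electronic energy between the separate, relaxed molecules of the two sides at B3LYP-D3(BJ)/def2-SVP in the gas phase.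

The basis set changes next, with the functional and its dispersion term kept. This single point assigns the ring opening a 34.4 kcal/mol barrier in electronic energy above the reactant at its lowest located minimum at B3LYP-D3(BJ)/6-31G(d)//B3LYP-D3(BJ)/def2-SVP in the gas phase. For the same two minima it gives a -2.2 kcal/mol reaction energy in electronic energy between the separate, relaxed molecules of the two sides at B3LYP-D3(BJ)/6-31G(d)//B3LYP-D3(BJ)/def2-SVP in the gas phase. Set against B3LYP-D3(BJ)/def2-SVP, B3LYP-D3(BJ)/6-31G(d)//B3LYP-D3(BJ)/def2-SVP moves the barrier, counted from the reactant at its lowest located minimum, by 0.7 kcal/mol, which counts as about the same, both in electronic energy in the gas phase.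

The basis set stays for the next single point, and the dispersion term is dropped. Here the ring opening carries a 35.1 kcal/mol barrier in electronic energy above the reactant at its lowest located minimum at B3LYP/6-31G(d)//B3LYP-D3(BJ)/def2-SVP in the gas phase. The ring and the open chain are separated by a -1.2 kcal/mol reaction energy in electronic energy between the separate, relaxed molecules of the two sides at B3LYP/6-31G(d)//B3LYP-D3(BJ)/def2-SVP in the gas phase. Set against B3LYP-D3(BJ)/def2-SVP, B3LYP/6-31G(d)//B3LYP-D3(BJ)/def2-SVP raises the barrier, counted from the reactant at its lowest located minimum, by 1.3 kcal/mol, both in electronic energy in the gas phase.

The final single point takes another functional and another basis set at once. The saddle point now stands at a 36.5 kcal/mol barrier in electronic energy above the reactant at its lowest located minimum at M06-2X/6-311+G(d,p)//B3LYP-D3(BJ)/def2-SVP in the gas phase. The open chain comes out with a -2.7 kcal/mol reaction energy in electronic energy between the separate, relaxed molecules of the two sides at M06-2X/6-311+G(d,p)//B3LYP-D3(BJ)/def2-SVP in the gas phase. Set against B3LYP-D3(BJ)/def2-SVP, M06-2X/6-311+G(d,p)//B3LYP-D3(BJ)/def2-SVP raises the barrier, counted from the reactant at its lowest located minimum, by 2.7 kcal/mol, both in electronic energy in the gas phase.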